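`COC(=O)C[C:8]1(CC(=O)OC)[N:6]=[N:4][CH2:2][S:3]1`

The two bonds to break are C2-N4 and N6-C8, in the reaction as drawn: `COC(=O)C[C:8]1(CC(=O)OC)[N:6]=[N:4][CH2:2][S:3]1>>COC(=O)C[C-:8](CC(=O)OC)[S+:3]=[CH2:2].[N:6]#[N:4]`. As drawn, from left to right, this step is a loss of dinitrogen from a 2,5-dihydro-1,3,4-thiadiazole to a reactive thiocarbonyl ylide, which goes on to a thiirane in the Barton-Kellogg olefination. Nothing has to be made between atoms that start out unbonded. The reactant, `COC(=O)C[C:8]1(CC(=O)OC)[N:6]=[N:4][CH2:2][S:3]1`, is a five-membered ring, read round as S3, C2, N4, N6, C8 and back to S3. C2 is a ring methylene, carrying two hydrogens and sitting between S3 and N4. N4 and N6 are the two ring nitrogens, joined by a double bond, and neither carries a hydrogen. C8 is a quaternary carbon, bonded to S3 and N6 and carrying two identical side arms, each a methylene capped by a methyl ester group. Those arms are the only substituents on the ring, and S3 carries none. C2-N4 breaks on one side of the nitrogen pair and N6-C8 breaks on the other. N4-N6 rises to a triple bond, and the pair leaves as free dinitrogen, `N#N`. The other product is an open chain, `[CH2:2]=[S+:3][C-:8](CC(=O)OC)CC(=O)OC`. What is new in it is the double bond C2-S3, a formal positive charge on S3 and a formal negative charge on C8, which holds S3 and the two arms. Barriers from the reactant at its lowest located minimum, in electronic energy, in the gas phase, on geometries optimised at B3LYP-D3(BJ)/def2-SVP. Between M06-2X/def2-TZVP and ωB97M-V/def2-TZVP this step's barrier moves by +1.2 kcal/mol: from 29.5 kcal/mol to 30.7 kcal/mol. The moves of 36 steps computed alike in its class have the median +1.8 kcal/mol; eight of ten of those steps lie between +1.2 kcal/mol and +2.5 kcal/mol: this step lies at the lower edge of that span. Take the barrier at M06-2X/def2-TZVP of a next step computed alike and add the median of its class; the barrier at ωB97M-V/def2-TZVP should lie within 0.7 kcal/mol of that: eight of ten or more of the counted steps lay inside. By themselves this step's two barriers differ by 1.2 kcal/mol; the median puts the sum at 31.3 kcal/mol, a distance of 0.6 kcal/mol: within the allowance. This step is itself among the 36 steps counted.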